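How high is the barrier in this urea? Turn to the drawing, and you will find the answer starts there: `N(c1ccc(c(C)c1)Cl)[C@H]1CC[CH2:5][N:7]([CH2:2]1)[C:3]([NH:1][c:6]1sc(cn1)Cl)=[O:4]`. You read the moving part as C3-N7, the bond joining the carbonyl carbon C3 to the piperidine nitrogen N7. What happens here is a rotation around the carbon-nitrogen bond in a urea. Next to N7 you see the ring methylenes C2 and C5, and C2 is bonded to the ring carbon that carries the aryl amino group. C3 also holds O4 and N1, and N1 carries a chlorothiazole ring through C6. OrbMol v2 (a neural network potential) yielded both energies and geometries.

A forecaster looked at the drawing alone and treated C3-N7 as a partial double bond, with the lone pair of N7 feeding the carbonyl. A turn about that axis swapped C2 and C5 across O4, and as both were ring methylenes, the forecaster took the end states as nearly equal, parted only by the remote aryl amino group. The barrier was put down mainly to lost conjugation, which in a urea is partly offset by donation from N1. The electron-poor chlorothiazole pulled that lone pair away, however, and the forecaster reasoned that the carbonyl leaned harder on N7, lifting the barrier a little above that of a simple alkyl urea. At the saddle the forecaster pictured the piperidine standing roughly perpendicular to the urea and N7 pyramidalized, its lone pair turned toward the hydrogen on N1 in a weak contact that took a little off the barrier. Relief of crowding between a ring methylene and that hydrogen was counted as a further help, and with no surroundings to favour the more polar planar form, the barrier was judged moderate. The axis, the forecaster concluded, was headed toward a single bond between an amine nitrogen and a carbonyl carbon.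

What did the calculation find? Barriers count from the starting form, in gas-phase electronic energy. The molecule passes over a saddle point 6.7 kcal/mol above the start. The path began from one initial conformer. On the barrier the forecaster named 12.0 kcal/mol, which is 5.3 kcal/mol too high. The potential was fitted to ωB97M-V with def2-TZVPD. End minus start is -0.5 kcal/mol, too little to call one the lower.

How far does the axis stretch? C3-N7 runs from 1.37 Å in the first minimum to 1.43 Å in the transition state and to 1.37 Å in the second minimum. On the axis at the transition state the forecaster gave 1.44 Å, which is 0.01 Å too long. What becomes of N7? The total of the bond angles around N7 reads about 330° in the transition state, against 358° in the first minimum and 357° in the second minimum. And the other bonds at C3? At the saddle point C3-N1 is 1.36 Å; it is 1.38 Å in the first minimum and 1.38 Å in the second minimum. At the transition state C3-O4 reads 1.21 Å; it is 1.22 Å in the first minimum and 1.22 Å in the second minimum. At the saddle point the departure from flat about C3-N1 comes to about 0°; it is about 0° in the first minimum and about 5° in the second minimum. Where do the ring methylenes go? C2 and C5 trade places: C2 is on the side of O4 in the first minimum, C5 in the second minimum. At the transition state the torsion angle O4-C3-N7-C5 comes to 62°; it is about 165° in the first minimum and about -15° in the second minimum. In the first minimum the torsion angle O4-C3-N7-C2 is about 0°, at the saddle point -61°, in the second minimum about -175°. At the saddle point C2 and C5 straddle the carbonyl plane and lean toward O4. Just one of the two paths over the top was calculated.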